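`C/[C:4](O)=[C:7](/N)[N:5]=[CH2:6]`

One bond has to be made: C4-C6 forms. No bond breaks outright. I start from `C/[C:4](O)=[C:7](/N)[N:5]=[CH2:6]`. C4 carries a methyl group and a hydroxyl group and is drawn double-bonded to C7. C7 carries the amino group and is single-bonded to N5. N5 is double-bonded to the methylene end C6. So the chain runs C4, C7, N5, C6, and its two ends must meet.

I commit to the bookkeeping. C7-C4 drops to a single bond. C7-N5 rises to a double bond. C6-N5 drops to a single bond. That gives `C[C:4]1(O)[CH2:6][N:5]=[C:7]1N`, a four-membered ring. I check the substituents: methyl and hydroxyl stay on C4, the amino group stays on C7. Good.

At the saddle point the reacting atoms form a ring of four atoms. The saddle point and the minima on both sides were optimised at B3LYP-D3(BJ)/def2-SVP. Every other level is a single point on those geometries.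

Now I need energies, and a convention comes with them: unless something else is named, an energy here is an electronic energy at B3LYP-D3(BJ)/def2-SVP in the gas phase, and a barrier is counted from the minimum at the reactant end of the path.

How high is the climb to the saddle point? For this ring closure the calculation gives a barrier in electronic energy above the minimum at the reactant end of the path at B3LYP-D3(BJ)/def2-SVP in the gas phase that comes to 31.9 kcal/mol. Where does the product end lie? The calculation gives a 2.3 kcal/mol reaction energy in electronic energy between the minima at the two ends of the path at B3LYP-D3(BJ)/def2-SVP in the gas phase.

How much do these numbers move when the level changes? I take the nearest name, the one that lacks the dispersion term. The calculation gives a barrier in electronic energy above the minimum at the reactant end of the path at B3LYP/def2-SVP//B3LYP-D3(BJ)/def2-SVP in the gas phase that comes to 32.0 kcal/mol. Against the geometry's own level, in electronic energy in the gas phase, the change from B3LYP-D3(BJ)/def2-SVP to B3LYP/def2-SVP//B3LYP-D3(BJ)/def2-SVP moves the barrier, counted from the minimum at the reactant end of the path, by 0.2 kcal/mol, which counts as about the same. For the two ends of the path it gives a 2.0 kcal/mol reaction energy in electronic energy between the minima at the two ends of the path at B3LYP/def2-SVP//B3LYP-D3(BJ)/def2-SVP in the gas phase.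

Next name, next basis set. The calculation gives a barrier in electronic energy above the minimum at the reactant end of the path at M06-2X/def2-TZVP//B3LYP-D3(BJ)/def2-SVP in the gas phase that comes to 31.5 kcal/mol. Here in electronic energy in the gas phase, the change from B3LYP-D3(BJ)/def2-SVP to M06-2X/def2-TZVP//B3LYP-D3(BJ)/def2-SVP moves the barrier, counted from the minimum at the reactant end of the path, by 0.3 kcal/mol, which counts as about the same. The ring closure comes with a -3.0 kcal/mol reaction energy in electronic energy between the minima at the two ends of the path at M06-2X/def2-TZVP//B3LYP-D3(BJ)/def2-SVP in the gas phase.

One name remains. The calculation gives a barrier in electronic energy above the minimum at the reactant end of the path at ωB97M-V/def2-TZVP//B3LYP-D3(BJ)/def2-SVP in the gas phase that comes to 29.9 kcal/mol. The two ends come with a -5.3 kcal/mol reaction energy in electronic energy between the minima at the two ends of the path at ωB97M-V/def2-TZVP//B3LYP-D3(BJ)/def2-SVP in the gas phase. And the shift of the barrier? By the calculation, in electronic energy in the gas phase, the change from B3LYP-D3(BJ)/def2-SVP to ωB97M-V/def2-TZVP//B3LYP-D3(BJ)/def2-SVP lowers the barrier, counted from the minimum at the reactant end of the path, by 1.9 kcal/mol.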